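`c1cncc([C:1](=[O:2])[SiH3:3])c1`

Three groups sit on C1 in the drawn reactant: O2, joined by a double bond; Si3, which bears three hydrogens; and a pyridine ring, with one ring carbon between the point of attachment and the ring nitrogen. O2 and Si3 are both neighbours of C1, and one carbon separates them. The step as drawn is `c1cncc([C:1](=[O:2])[SiH3:3])c1>>c1cncc([C:1][O:2][SiH3:3])c1`.

On the right-hand side, Si3 stands on O2, and C1 carries O2 and the ring alone. Si3-O2 forms and Si3-C1 is lost in the same step, while C1-O2 drops to a single bond. The step drawn here, read from left to right, is a 1,2-shift of silicon from carbon to oxygen in an acylsilane.

How high is the saddle point of this shift? And once a height is quoted, from which point on the path is it counted, with which method, and in which medium? Energies are given in electronic energy at ωB97M-V/def2-TZVP//B3LYP-D3(BJ)/def2-SVP in the gas phase, unless something else is named, and a barrier is counted from the reactant at its lowest located minimum. On that footing, the calculation finds a 29.2 kcal/mol barrier in electronic energy above the reactant at its lowest located minimum at ωB97M-V/def2-TZVP//B3LYP-D3(BJ)/def2-SVP in the gas phase.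

Next comes the starting point of the count. The path has a minimum of its own at its reactant end, and the same saddle point can be referred to that minimum. This count yields a 28.4 kcal/mol barrier in electronic energy above the minimum at the reactant end of the path at ωB97M-V/def2-TZVP//B3LYP-D3(BJ)/def2-SVP in the gas phase.

What happens to the height when the structures stay as they are and the method of the energy changes? On the geometries optimised at B3LYP-D3(BJ)/def2-SVP, the saddle point's and those of the minima on both sides, the barrier in electronic energy above the reactant at its lowest located minimum in the gas phase comes to 36.0 kcal/mol at B3LYP-D3(BJ)/def2-SVP, 32.4 kcal/mol at B3LYP/6-31G(d), 35.8 kcal/mol at PBE0-D3(BJ)/def2-SVP, 31.8 kcal/mol at PBE0-D3(BJ)/def2-TZVP and 29.2 kcal/mol at ωB97M-V/def2-TZVP. How does each of these stand against the method with which the geometries were optimised? Going from B3LYP-D3(BJ)/def2-SVP to B3LYP/6-31G(d)//B3LYP-D3(BJ)/def2-SVP, in electronic energy in the gas phase, lowers the barrier, counted from the reactant at its lowest located minimum, by 3.6 kcal/mol. The two remaining comparisons of this kind concern one functional with two basis sets: going from B3LYP-D3(BJ)/def2-SVP to PBE0-D3(BJ)/def2-SVP//B3LYP-D3(BJ)/def2-SVP, in electronic energy in the gas phase, moves the barrier, counted from the reactant at its lowest located minimum, by 0.2 kcal/mol, which counts as about the same, and going from B3LYP-D3(BJ)/def2-SVP to PBE0-D3(BJ)/def2-TZVP//B3LYP-D3(BJ)/def2-SVP, in electronic energy in the gas phase, lowers the barrier, counted from the reactant at its lowest located minimum, by 4.2 kcal/mol.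

What does a surrounding continuum do to the same saddle point? For the polar nitrile solvent, going from the gas phase to a conductor-like polarizable continuum model of acetonitrile at B3LYP-D3(BJ)/def2-SVP, in electronic energy, moves the barrier, counted from the reactant at its lowest located minimum, by 0.6 kcal/mol, which counts as about the same, and going from the gas phase to the SMD (solvation model based on density) continuum model of acetonitrile at B3LYP-D3(BJ)/def2-SVP, in electronic energy, moves the barrier, counted from the reactant at its lowest located minimum, by 0.4 kcal/mol, which counts as about the same. For the aromatic hydrocarbon solvent, going from the gas phase to a conductor-like polarizable continuum model of toluene at B3LYP-D3(BJ)/def2-SVP, in electronic energy, moves the barrier, counted from the reactant at its lowest located minimum, by 0.4 kcal/mol, which counts as about the same, and going from the gas phase to the SMD (solvation model based on density) continuum model of toluene at B3LYP-D3(BJ)/def2-SVP, in electronic energy, moves the barrier, counted from the reactant at its lowest located minimum, by 0.4 kcal/mol, which counts as about the same.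

Where does the step lead, once silicon stands on oxygen? The path shows a reaction energy in electronic energy between the minima at the two ends of the path at B3LYP-D3(BJ)/def2-SVP in the gas phase that comes to 32.4 kcal/mol. The step has a reaction energy in electronic energy between the minima at the two ends of the path at ωB97M-V/def2-TZVP//B3LYP-D3(BJ)/def2-SVP in the gas phase that comes to 25.6 kcal/mol.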